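What sits on the reacting atoms? In the nitrone `CC/[CH:4]=[N+:2](/C)[O-:9]`, C4 carries an ethyl group and one hydrogen and is double-bonded to N2. N2 carries a methyl group and a positive formal charge, and its neighbour O9 has a negative formal charge. In the alkyne `CO[C:6]#[C:5]C`, C6 carries a methoxy group, C5 carries a methyl group, and a triple bond joins the two. The product as drawn is `CC[C@H:4]1[N:2](C)[O:9][C:5](C)=[C:6]1OC`.

As drawn, from left to right, this step is a 1,3-dipolar cycloaddition of a nitrone to an alkyne.

Which atoms pair up? C4-C6 forms, joining the ethyl-bearing carbon to the methoxy-bearing carbon. O9-C5 forms, joining the oxygen to the methyl-bearing carbon.

What becomes of the multiple bonds and the charges? C4-N2 drops to a single bond, and C6-C5 stands as a double bond in the product. N2 and O9 bear no formal charge there.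

What does the product hold that neither reactant has? It has a five-membered ring of C4, N2, O9, C5 and C6. C4 is a stereocentre, with hydrogen, the ethyl group, N2 and C6 as its four neighbours.

The zero of every barrier is the separated molecules; a solvent model enters by single points alone, on the geometries optimised in the gas phase; all barriers rest on electronic energies from B3LYP-D3(BJ)/def2-SVP. This step's barrier is 9.6 kcal/mol in the gas phase and 13.8 kcal/mol in a conductor-like polarizable continuum model of acetonitrile, and the shift is +4.2 kcal/mol. Across the 473 steps counted in this class, this change of medium moves the barrier by +3.8 kcal/mol in the median; +2.3 kcal/mol to +5.1 kcal/mol covers eight of ten steps; this step belongs to those counted and lies within that span. If a further step of this class is in question, the class's rule gives that step's barrier in the conductor-like model of acetonitrile as the one in the gas phase plus 3.8 kcal/mol, the margin being 1.5 kcal/mol, the farthest that the span runs from its median; the margin tells how well the one medium's barrier can stand in for the other's, nothing on the continuum model's accuracy. On the present step 9.6 kcal/mol plus 3.8 kcal/mol comes out at 13.4 kcal/mol; the calculation in the conductor-like model of acetonitrile gives 13.8 kcal/mol, and that leaves 0.4 kcal/mol, inside the margin; without the 3.8 kcal/mol of the rule the gap is 4.2 kcal/mol.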